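`C=[C:7]([O:6]C)[CH:4](C)[N:8]=O`

At the saddle point the reacting atoms C4, C7, O6 and N8 form a ring of four. The step starts from `C=[C:7]([O:6]C)[CH:4](C)[N:8]=O`. In this molecule C7 is the inner carbon of a terminal double bond, and it carries the methoxy oxygen O6. Its neighbour C4 bears a methyl group, one hydrogen and the nitroso nitrogen N8. O6 and N8 are thus attached to adjacent carbons, with C4-C7 as the link between them.

The products are `C=[C:7]=[CH:4]C` and `C[O:6][N:8]=O`. Reading them against the reactant gives the list of changes. O6-N8 forms, which joins the methoxy group to the nitroso group. C4-N8 breaks, and C7-O6 breaks, so both heteroatoms leave the carbon chain. C4-C7 rises to a double bond, so C7 ends with two double bonds, one to the terminal methylene carbon and one to C4. One molecule becomes two in the same step, and all four changes lie on the edges of the four-atom ring.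

The geometries of the saddle point and of the minima on both sides were optimised at B3LYP-D3(BJ)/def2-SVP in the gas phase. The remaining levels are single points on those geometries. How high is the climb to the saddle point at the level of the geometries? What does each of the remaining levels make of it, and how does the reaction energy come out? As a convention, energies are given in electronic energy at B3LYP-D3(BJ)/def2-SVP in the gas phase, unless something else is named, and a barrier is counted from the minimum at the reactant end of the path.

For the climb, on the geometries optimised at B3LYP-D3(BJ)/def2-SVP, the saddle point's and those of the minima on both sides, the barrier in electronic energy above the minimum at the reactant end of the path in the gas phase comes to 67.2 kcal/mol at B3LYP-D3(BJ)/def2-SVP, 67.6 kcal/mol at B3LYP/def2-SVP, 82.3 kcal/mol at M06-2X/def2-TZVP and 78.2 kcal/mol at ωB97M-V/def2-TZVP.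

The reaction energies belong to the same set of geometries. At the geometries' own level the calculation gives a 32.2 kcal/mol reaction energy in electronic energy between the minima at the two ends of the path at B3LYP-D3(BJ)/def2-SVP in the gas phase. Next comes a 30.9 kcal/mol reaction energy in electronic energy between the minima at the two ends of the path at B3LYP/def2-SVP//B3LYP-D3(BJ)/def2-SVP in the gas phase. A further single point yields a 35.1 kcal/mol reaction energy in electronic energy between the minima at the two ends of the path at M06-2X/def2-TZVP//B3LYP-D3(BJ)/def2-SVP in the gas phase. The series closes with a 33.3 kcal/mol reaction energy in electronic energy between the minima at the two ends of the path at ωB97M-V/def2-TZVP//B3LYP-D3(BJ)/def2-SVP in the gas phase.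

How does the barrier move against the level of the geometries? The levels are taken in the same order as above. According to the calculation, going from B3LYP-D3(BJ)/def2-SVP to B3LYP/def2-SVP//B3LYP-D3(BJ)/def2-SVP, in electronic energy in the gas phase, moves the barrier, counted from the minimum at the reactant end of the path, by 0.4 kcal/mol, which counts as about the same. For the next level, going from B3LYP-D3(BJ)/def2-SVP to M06-2X/def2-TZVP//B3LYP-D3(BJ)/def2-SVP, in electronic energy in the gas phase, raises the barrier, counted from the minimum at the reactant end of the path, by 15.1 kcal/mol. Finally, going from B3LYP-D3(BJ)/def2-SVP to ωB97M-V/def2-TZVP//B3LYP-D3(BJ)/def2-SVP, in electronic energy in the gas phase, raises the barrier, counted from the minimum at the reactant end of the path, by 11.0 kcal/mol.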